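`COC(=O)C[C@@H:2](C)[c:4]1[n:9][o:3][c:5](=O)[o:8]1>>COC(=O)C[C@@H:2](C)[N:9]=[C:4]=[O:8].O=[C:5]=[O:3]`

`CC[C@@H:2](C)[c:4]1[n:9][o:3][c:5](=O)[o:8]1>>CC[C@@H:2](C)[N:9]=[C:4]=[O:8].O=[C:5]=[O:3]`

Taken from left to right as drawn, the one reaction is a loss of carbon dioxide from a dioxazolone to an isocyanate (the Lossen type) and so is the other.

In the (methoxycarbonyl)methyl member and the ethyl member alike, the reacting part is a five-membered dioxazolone ring of C4, N9, O3, C5 and O8, joined through C4 to C2. This ring-bearing molecule is all that stands on the left-hand side of each reaction. Two molecules stand on the right-hand side of each: an isocyanate, in which C2 carries the chain N9, C4 and O8, and carbon dioxide, which consists of C5, O3 and the exocyclic oxygen on C5. In both members, C2-N9 is the new bond of the right-hand side. C2-C4, N9-O3 and C5-O8 are gone there, so the ring is open. C4-O8 rises to a double bond, and O3-C5 rises to a double bond. The one group changed from member to member stands on C2, an atom whose bonds change. In the (methoxycarbonyl)methyl member, a methylene carbon links C2 to the ester group; in the ethyl member, a methylene carbon links C2 to a methyl carbon. That methylene carbon is bonded to C2 on each side, next to C4 on the left-hand side and next to N9 on the right-hand side, with C2 between them.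

A reaction energy is, for both members, the difference between the separate, relaxed molecules of the two sides, left-hand side subtracted from right-hand side; a difference of 1.0 kcal/mol or less is too close to call; above that, the lower reaction energy is the more negative or less positive one; the same structures, those optimised at B3LYP-D3(BJ)/def2-SVP, are used at both levels; only the level changes; the reaction energies stay electronic and in the gas phase.

The (methoxycarbonyl)methyl member's reaction energy at B3LYP/def2-SVP amounts to -42.6 kcal/mol, the ethyl member's to -44.1 kcal/mol, so that the ethyl member lies 1.5 kcal/mol lower.

Taken at B3LYP-D3(BJ)/def2-SVP, the reaction energy is -40.5 kcal/mol in the (methoxycarbonyl)methyl member's case and -40.4 kcal/mol in the ethyl member's; the two differ by 0.1 kcal/mol: too close to call.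

Run the ethyl member's reaction forwards and the (methoxycarbonyl)methyl member's backwards, on paper: the energy of that exchange is the ethyl member's reaction energy less the (methoxycarbonyl)methyl member's.

The step from B3LYP/def2-SVP to B3LYP-D3(BJ)/def2-SVP changes the reaction energy of the (methoxycarbonyl)methyl member by +2.1 kcal/mol and that of the ethyl member by +3.7 kcal/mol: the difference goes from -1.5 kcal/mol to +0.1 kcal/mol, a change of 1.6 kcal/mol.

From 190 reactions of this class 269 pairs were formed and counted: the median sizes are 3.5 kcal/mol for the shift of a reaction energy and 0.1 kcal/mol for the change of a difference; in eight pairs out of ten the change stays at 0.3 kcal/mol or less; of 106 pairs with a lower member at B3LYP/def2-SVP, that member is still the lower at B3LYP-D3(BJ)/def2-SVP in 96, the other one in none, and the call is too close in 10; this pair was itself counted.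

On a further pair from this class, estimate the difference at B3LYP-D3(BJ)/def2-SVP by the one at B3LYP/def2-SVP; eight times out of ten the two lie within 0.3 kcal/mol; the ranking is kept in 96 of 106 ranked pairs; single reaction energies are shifted at least twice as much, 3.5 kcal/mol against 0.1 kcal/mol in the median; the 0.3 kcal/mol reflects how the differences scatter, not how accurate either level is.

Carried over unchanged, this pair's difference would be off by 1.6 kcal/mol, outside the 0.3 kcal/mol allowed; the ranking that can be given at B3LYP/def2-SVP, with the ethyl member lower, is too close to call at B3LYP-D3(BJ)/def2-SVP.

How often such an estimate holds was counted on some computed cases of the class; for further cases it may hold less often.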